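`C=C[N:3]=[N+:5]=[N-:4].CS(=O)(=O)/[CH:2]=[CH:1]/C`

What does replacing the vinyl group on N3 of the azide by a methoxymethyl group do to the barrier and the transition state of its cycloaddition with a propenyl sulfone?

The alkene partner is the same in both reactions: C2 carries the methylsulfonyl group and C1 carries the methyl group. The azide chain runs N3, N5, N4, and the varied group stands on its end atom N3. The vinyl member is drawn `C=C[N:3]=[N+:5]=[N-:4].CS(=O)(=O)/[CH:2]=[CH:1]/C>>C=C[N:3]1[N:5]=[N:4][C@@H:2](S(C)(=O)=O)[C@@H:1]1C` and the methoxymethyl member `COC[N:3]=[N+:5]=[N-:4].CS(=O)(=O)/[CH:2]=[CH:1]/C>>COC[N:3]1[N:5]=[N:4][C@H:2](S(C)(=O)=O)[C@H:1]1C`. In each, N3-C1 and N4-C2 form, closing a ring of N3, N5, N4, C2 and C1. The varied group therefore sits directly on an atom that gains a bond.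

Two questions are open. How high is the barrier in each member? And how do the two new bonds stand at each transition state?

Here the level is ωB97M-V/def2-TZVP//B3LYP-D3(BJ)/def2-SVP in the gas phase, energies are told in electronic energy and a barrier is measured from the separated molecules, save where something else is named. In the calculation, from the vinyl member to the methoxymethyl member the barrier in electronic energy above the separated molecules at ωB97M-V/def2-TZVP//B3LYP-D3(BJ)/def2-SVP in the gas phase goes down by 2.6 kcal/mol, from 18.7 kcal/mol to 16.1 kcal/mol.

Now the transition states. The bond to look at now is N3-C1, on the atom that carries the varied group, and beside it N4-C2 on the opposite side of the ring. Within the vinyl member, N3-C1 at the transition state of the vinyl member, 2.13 Å, is shorter than N4-C2, 2.21 Å. Within the methoxymethyl member, N4-C2 at the transition state of the methoxymethyl member, 2.22 Å, is longer than N3-C1, 2.10 Å.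

How far has each bond come? The bond orders are of Wiberg's kind, in the IAO basis, at B3LYP-D3(BJ)/def2-SVP. On this count, N3-C1 and N4-C2 are about equally far along at the transition state of the vinyl member, and at the transition state of the methoxymethyl member, N3-C1 and N4-C2 are about equally far along. Along the path as a whole, the transition state is early in both members. Set side by side, the two members are about the same in the N4-C2 distance, the mean share of their change in bond order that the two forming bonds have made and the synchronicity, all at the transition state.

Where does the step end? As computed, the reaction energy in electronic energy between the separate, relaxed molecules of the two sides at ωB97M-V/def2-TZVP//B3LYP-D3(BJ)/def2-SVP in the gas phase for the vinyl member, -33.2 kcal/mol, is higher than that for the methoxymethyl member, -34.4 kcal/mol.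

Last, the barrier in electronic energy above the separated molecules at B3LYP-D3(BJ)/def2-SVP in the gas phase for the vinyl member, 11.6 kcal/mol, is higher than that for the methoxymethyl member, 7.6 kcal/mol.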